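In `CNC(=O)[C@H:1](C)/[CH:2]=[CH:7]\[CH:4]=[CH2:6]>>CNC(=O)/[C:1](C)=[CH:2]\[CH:7]=[CH:4]/[CH3:6]`, the bond to make is H1-C6 and the bond to break is H1-C1. As drawn, from left to right, this step is a [1,5]-sigmatropic hydrogen shift.

Let us take the reactant apart. What does C1 carry? It bears H1, a methyl group, C2 and the carbonyl carbon of an amide group, whose nitrogen has one methyl group of its own. Those are four different groups, so C1 is a stereocentre as drawn. The open chain runs from C2 through C7 and C4 to C6, with a double bond C2-C7, a single bond C7-C4 and a double bond C4-C6: you are looking at a conjugated diene, with C1 and C4 on the same side of C2-C7. And the other reacting atoms? C2, C7 and C4 each bear one hydrogen, and C6 is a methylene end with two hydrogens. So H1 leaves a carbon with three other groups on it and arrives at the far end of the chain, at a carbon with no substituent.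

What happens to the bonds in between? Walk along the chain. C1-C2 rises to a double bond. C2-C7 drops to a single bond. C7-C4 rises to a double bond. C4-C6 drops to a single bond. The amide group and the methyl group on C1 take part in none of these changes.

The product is `[CH3:6]/[CH:4]=[CH:7]\[CH:2]=[C:1](\C)C(=O)NC`: a new diene with its double bonds at C1-C2 and C7-C4, and a methyl group at C6 that holds H1. The stereocentre at C1 is gone. The amide group and C7 stand on the same side of C1-C2, and C2 and C6 stand on the same side of C7-C4.

On geometries from B3LYP-D3(BJ)/def2-SVP throughout: electronic energies in the gas phase, with barriers from the reactant at its lowest located minimum. 32.9 kcal/mol at B3LYP-D3(BJ)/def2-SVP, 34.8 kcal/mol at B3LYP-D3(BJ)/def2-TZVP: this step's barrier moves by +1.9 kcal/mol between the two. The 502 steps of its class computed alike show +1.4 kcal/mol in the median for that change, eight of ten between +0.7 kcal/mol and +1.9 kcal/mol: this step lies at the upper edge of that span. The barrier at B3LYP-D3(BJ)/def2-SVP with the class's median added came within 0.7 kcal/mol of the barrier at B3LYP-D3(BJ)/def2-TZVP in eight of ten or more of these steps: allow for as much on a next step of the class. This step's own sum, 34.3 kcal/mol, misses its barrier at B3LYP-D3(BJ)/def2-TZVP by 0.5 kcal/mol: within the allowance.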